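In `CC(C)/[CH:9]=[S+:2]/[O-:1].c1cncc([C:4]#[CH:8])c1>>CC(C)[C@H:9]1[S:2][O:1][CH:8]=[C:4]1c1cccnc1`, C9-C4 and O1-C8 have to be made; which other bonds change at the labelled atoms, and how does the barrier of this step differ between two kinds of calculation?

The step drawn here, read from left to right, is a 1,3-dipolar cycloaddition of a sulfine (a thiocarbonyl oxide) to an alkyne.

Take the sulfine `CC(C)/[CH:9]=[S+:2]/[O-:1]` as drawn. Its three reacting atoms run O1, S2, C9: O1 carries the negative formal charge, S2 carries the positive one, and S2 is double-bonded to C9. C9 bears one hydrogen and an isopropyl group. The partner `[CH:8]#[C:4]c1cccnc1` is a terminal alkyne whose triple bond joins C4 and C8. C8 bears one hydrogen. C4 bears a pyridine ring, attached through the ring carbon next but one to the ring nitrogen.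

Two bonds form. C9-C4 joins the carbon end of the sulfine to the alkyne carbon that holds the pyridine ring, and O1-C8 joins the oxygen end to the alkyne carbon that holds the hydrogen. No bond breaks outright. C9-S2 drops to a single bond, and C4-C8 drops to a double bond. S2 and O1 are joined by a single bond in both drawings.

The product `CC(C)[C@H:9]1[S:2][O:1][CH:8]=[C:4]1c1cccnc1` has a new ring of five atoms, closed by those two new bonds, with sulfur and oxygen as neighbours in it. S2 and O1 carry no formal charge there. C9 is a stereocentre and bears its hydrogen, the isopropyl group, S2 and C4. C4 keeps the pyridine ring, C8 keeps its hydrogen and now bears O1, and the double bond of the ring joins these two carbons.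

Gas phase, electronic energies, barriers from the separated molecules; the geometries come from B3LYP-D3(BJ)/def2-SVP. This step's barrier is 19.9 kcal/mol at B3LYP/def2-SVP and 9.7 kcal/mol at B3LYP-D3(BJ)/def2-SVP: it moves by -10.2 kcal/mol. Of its class 511 steps are computed alike: for them that move has a median of -8.9 kcal/mol, and eight of ten lie between -10.6 kcal/mol and -6.8 kcal/mol: this step lies inside that span. A next step of this class computed alike: its barrier at B3LYP/def2-SVP plus the class's median, give or take 2.1 kcal/mol, is what to expect at B3LYP-D3(BJ)/def2-SVP: it held in eight of ten or more of these steps. Tried on this step: 11.0 kcal/mol expected, 9.7 kcal/mol found at B3LYP-D3(BJ)/def2-SVP: off by 1.3 kcal/mol, inside the allowance. Oxidised sulfur needs a larger basis than def2-SVP. On the same geometries the more reliable ωB97M-V/def2-TZVP gives this step a barrier of 21.3 kcal/mol.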